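The bonds to account for in `c1csc([C:2]#[N+:7][O-:1])c1.COC[CH:6]=[CH2:5]>>COC[C@H:6]1[O:1][N:7]=[C:2](c2cccs2)[CH2:5]1` are C2-C5 and O1-C6, the two that form. C2-N7 is drawn triple on the left and double on the right, and C5-C6 drops to a single bond. As drawn, from left to right, this step is a 1,3-dipolar cycloaddition of a nitrile oxide to an alkene. Partner A is `[O-:1][N+:7]#[C:2]c1cccs1`, which bears O1, C2 and N7, and partner B is `[CH2:5]=[CH:6]COC`, which bears C5 and C6.

O1 carries the formal negative charge of partner A and N7 the formal positive one. C2 bears the thiophene ring. In partner B, C6 bears the methoxymethyl group, and C5 is a methylene end with only hydrogens on it. The oxygen end of partner A has to join the substituted alkene carbon, and its carbon end has to join the methylene end. Does this happen in a single passage over one saddle point? How far has each new bond come there? Which partner gives electrons to the other, and what does each pay to take on its shape?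

The path runs in one stage. The optimised saddle point has C2-C5 at 2.18 Å and O1-C6 at 2.40 Å at the transition state. The finished ring has C2-C5 measuring 1.51 Å at the product end of the path and O1-C6 measuring 1.45 Å. Bond orders are Wiberg bond orders in the IAO basis and charges are IAO charges, at B3LYP-D3(BJ)/def2-SVP. C2-C5 stands at 31% of its change in bond order at the transition state, and O1-C6 stands at 22% of its change in bond order. Among the bonds present in the partners, the same structure shows a bond order of 2.03 for C2-N7 and a bond order of 1.65 for C5-C6. The two forming bonds have made 27% of their change in bond order on average, and the transition state is early.

Now the direction of electron flow. On the frontier orbitals, the gap from the HOMO of partner B to the LUMO of partner A at B3LYP-D3(BJ)/def2-SVP, 5.3 eV, is smaller than the gap from the HOMO of partner A to the LUMO of partner B at B3LYP-D3(BJ)/def2-SVP, 6.6 eV. The charges at the atoms of the new C2-C5 bond come next. The path starts with C2 with a charge of 0.00 e at the reactant end of the path and C5 with a charge of -0.30 e. The saddle point has C2 with a charge of 0.04 e at the transition state and C5 with a charge of -0.31 e. At the atoms of O1-C6, the path starts with O1 with a charge of -0.36 e at the reactant end of the path and C6 with a charge of -0.14 e. The saddle point has O1 with a charge of -0.32 e at the transition state and C6 with a charge of -0.11 e.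

Energies come next: the setting, unless another is named: electronic energy with zero-point energy, ωB97M-V/def2-TZVP//B3LYP-D3(BJ)/def2-SVP, the gas phase, with a barrier measured from the separated molecules. What does it cost to bend each partner into shape, and what comes back once they interact? The 19.0 kcal/mol of electronic energy to distort partner A, the 4.0 kcal/mol of electronic energy to distort partner B and the electronic interaction energy of -14.3 kcal/mol between them add up to the barrier of 8.7 kcal/mol in electronic energy above the separated molecules at B3LYP-D3(BJ)/def2-SVP in the gas phase.

How high is the climb in the setting named for this text? The calculation gives a barrier that comes to 14.4 kcal/mol in electronic energy with zero-point energy above the separated molecules at ωB97M-V/def2-TZVP//B3LYP-D3(BJ)/def2-SVP in the gas phase. Where does the step end? The product `COC[C@@H]1CC(c2cccs2)=NO1` lies at the end of the path, with a reaction energy of -48.4 kcal/mol in electronic energy with zero-point energy between the separate, relaxed molecules of the two sides at ωB97M-V/def2-TZVP//B3LYP-D3(BJ)/def2-SVP in the gas phase.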